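What does the drawing alone allow one to say? Here is the reaction: `C[C:7]1=[C:5](c2cccc(Cl)c2)[N:4](C)[C:3](=[O:1])[C:8]1=O>>C[C:7](/[C:5](c1cccc(Cl)c1)=[N:4]/C)=[C:8]=O.[C-:3]#[O+:1]`. On the left stands a ring of five atoms: N4, C3, C8, C7 and C5. C3 carries O1 and sits between N4 and C8, and C8 carries an oxygen of its own. N4 bears a methyl group, C5 a chlorophenyl group and C7 a second methyl group. Two bonds break, N4-C3 and C3-C8, and both end at C3. So C3 leaves with O1 as a molecule of its own. In the open chain, N4-C5 rises to a double bond, C8-C7 rises to a double bond, and C7-C5 drops to a single bond; in the molecule that leaves, C3-O1 rises to a triple bond. The step drawn here, read from left to right, is a loss of carbon monoxide from a pyrrole-2,3-dione to an imidoylketene.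

The saddle point and the minima on both sides were optimised at B3LYP-D3(BJ)/def2-SVP, and every other level here is a single point on those geometries. What has to be known before anyone quotes a barrier for this step? How high is it at the geometry's own level? What do other levels make of the same structures? Energies are given in electronic energy at B3LYP-D3(BJ)/def2-SVP in the gas phase, unless something else is named, and a barrier is counted from the reactant at its lowest located minimum.

The geometry's own level comes first: the step has a barrier of 50.3 kcal/mol in electronic energy above the reactant at its lowest located minimum at B3LYP-D3(BJ)/def2-SVP in the gas phase. What does a change of basis set make of it? The same saddle point carries a barrier of 45.1 kcal/mol in electronic energy above the reactant at its lowest located minimum at B3LYP-D3(BJ)/def2-TZVP//B3LYP-D3(BJ)/def2-SVP in the gas phase. And a change of functional on top of that? There the saddle point carries a barrier of 53.4 kcal/mol in electronic energy above the reactant at its lowest located minimum at PBE0-D3(BJ)/def2-TZVP//B3LYP-D3(BJ)/def2-SVP in the gas phase.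

Where do the two sides stand against each other, the ring on one side, the imidoylketene and carbon monoxide on the other? The geometry's own level gives a reaction energy in electronic energy between the separate, relaxed molecules of the two sides at B3LYP-D3(BJ)/def2-SVP in the gas phase that comes to 42.6 kcal/mol. With the change of basis set comes a reaction energy in electronic energy between the separate, relaxed molecules of the two sides at B3LYP-D3(BJ)/def2-TZVP//B3LYP-D3(BJ)/def2-SVP in the gas phase that comes to 33.2 kcal/mol. The last level in the series gives a reaction energy in electronic energy between the separate, relaxed molecules of the two sides at PBE0-D3(BJ)/def2-TZVP//B3LYP-D3(BJ)/def2-SVP in the gas phase that comes to 43.1 kcal/mol.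

How large is each difference in the barrier, counted against the geometry's own level? Going from B3LYP-D3(BJ)/def2-SVP to B3LYP-D3(BJ)/def2-TZVP//B3LYP-D3(BJ)/def2-SVP, in electronic energy in the gas phase, lowers the barrier, counted from the reactant at its lowest located minimum, by 5.2 kcal/mol. For the remaining level, going from B3LYP-D3(BJ)/def2-SVP to PBE0-D3(BJ)/def2-TZVP//B3LYP-D3(BJ)/def2-SVP, in electronic energy in the gas phase, raises the barrier, counted from the reactant at its lowest located minimum, by 3.1 kcal/mol.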